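Bonds to make and break, reading off `O=c1o[cH:9][cH:5][cH:3][cH:8]1.CN(C)C(=O)[C:1]#[CH:4]>>CN(C)C(=O)[C:1]1=[CH:4][C@H:8]2C(=O)O[C@@H:9]1[CH:5]=[CH:3]2`: C8-C4 and C9-C1 are the two to make, nothing breaks outright, and C3-C5, C8-C3, C5-C9 and C4-C1 change order.

As drawn, from left to right, this step is a Diels-Alder reaction of a 2-pyrone with an alkyne.

The pyrone is a six-membered ring of five carbons and one oxygen. Going round from the ring oxygen, the atoms are C9, C5, C3, C8 and then the carbonyl carbon, which is bonded back to the ring oxygen. C9 therefore sits next to the ring oxygen, and C8 sits next to the carbonyl carbon. Each of C9, C5, C3 and C8 carries one hydrogen. Written with alternating bonds, the ring has double bonds at C8-C3 and C5-C9 and a single bond at C3-C5.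

The alkyne is terminal. C4 carries a hydrogen, and C1 carries the dimethylamide group through that group's carbonyl carbon.

The pairing as drawn: hydrogen-bearing C4 bonds to C8, and amide-bearing C1 bonds to C9. C8-C3 drops to a single bond, C5-C9 drops to a single bond, and C3-C5 rises to a double bond. The C4-C1 triple bond becomes a double bond.

The product is a bridged bicycle with a new six-membered all-carbon ring: C8, C4, C1, C9, C5, C3. C8 and C9 are the bridgeheads, each keeping its hydrogen, and three bridges join them: C4 and C1, C3 and C5, and the carbonyl carbon with the ring oxygen. C1 now bears C9 as well as the dimethylamide group.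

Barriers from the separated molecules, in electronic energy, in the gas phase, on geometries optimised at B3LYP-D3(BJ)/def2-SVP.

-0.3 kcal/mol: by so much this step's barrier moves from M06-2X/def2-TZVP, 18.9 kcal/mol, to ωB97M-V/def2-TZVP, 18.6 kcal/mol.

Of its class 163 steps are computed alike: for them that move has a median of -0.5 kcal/mol, and eight of ten lie between -1.0 kcal/mol and -0.1 kcal/mol: this step lies inside that span.

The class's median move, -0.5 kcal/mol, is small: what counts on a next step of this class computed alike is the allowance: the barrier at M06-2X/def2-TZVP with the median added came within 0.5 kcal/mol of the barrier at ωB97M-V/def2-TZVP in eight of ten or more of these steps.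

On this step itself 18.9 kcal/mol with the median added gives 18.4 kcal/mol, 0.2 kcal/mol from the 18.6 kcal/mol at ωB97M-V/def2-TZVP: within that allowance; with nothing added the two barriers lie 0.3 kcal/mol apart; this step is one of the 163 steps counted.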